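The groups at the reacting atoms can be read from the drawing: `C[C:8](C)=[CH:4][CH2:9][O:5][S@@:6](=O)c1ccccc1F>>C[C:8](C)([CH:4]=[CH2:9])[S:6](=O)(c1ccccc1F)=[O:5]`. The step drawn here, read from left to right, is a [2,3] rearrangement of an allyl sulfinate to an allyl sulfone. In the reactant, C8 carries two methyl groups and is joined by a double bond to C4, which carries one hydrogen. C4 is bonded to the methylene carbon C9, and C9 to the ester oxygen O5, which is singly bonded to S6. S6 carries a terminal oxo oxygen and an aryl ring with a fluorine ortho to the sulfur-bound carbon, and the drawing marks it as a stereocentre of defined configuration. Along this chain C8 and S6 stand at the two ends, with C4, C9 and O5 between them. The new bond C8-S6 forms between those ends, and C9-O5 breaks. C8-C4 drops to a single bond, C4-C9 rises to a double bond, and O5-S6 rises to a double bond. At the saddle point the reacting atoms form a ring of five atoms. The product has a quaternary carbon at C8, which bears S6 and a terminal vinyl group made of C4 and C9 beside its two methyl groups, and S6, its stereo mark gone, now bears two oxo oxygens. The geometries come from B3LYP-D3(BJ)/def2-SVP; the barriers, electronic energies in the gas phase, count from the reactant at its lowest located minimum. This step's barrier is 30.7 kcal/mol at B3LYP-D3(BJ)/def2-SVP and 32.6 kcal/mol at ωB97M-V/def2-TZVP: it moves by +1.9 kcal/mol. The class's own record, 98 steps computed alike: a median move of +0.7 kcal/mol, eight of ten from -0.7 kcal/mol to +1.6 kcal/mol: this step lies over the upper end of that span. Here the allowance outweighs the class's median move, +0.7 kcal/mol; for a next step computed alike expect the barrier at ωB97M-V/def2-TZVP within 1.4 kcal/mol of its barrier at B3LYP-D3(BJ)/def2-SVP plus the class's median: the sum lay that near in eight of ten or more of the steps counted. Before anything is added, this step's two barriers stand 1.9 kcal/mol apart; the sum with the median is 31.4 kcal/mol, 1.2 kcal/mol the distance left: within the allowance; the allowance is the greater distance from the median to an end of the span, so a step past the end nearer the median may still lie within it. None of the 98 steps counted is this step.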